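Bonds to account for, read off `COC[S@:2](=O)[O:4][CH2:5][C:8]#[C:7]C>>COC[S:2](=O)([C:7](C)=[C:8]=[CH2:5])=[O:4]`: C7-S2 forms and C5-O4 breaks. In the drawing, C8-C5 rises to a double bond, O4-S2 rises to a double bond, and C7-C8 goes from the triple bond on the left to a double bond of the allene on the right. The carbon chain starts out tied through O4 to S2 at its C5 end and finishes tied straight to S2 at its C7 end. The methoxymethyl group stays on S2 throughout.

The step drawn here, read from left to right, is a [2,3] rearrangement of a propargyl sulfinate to an allenyl sulfone.

At the transition state the reacting atoms form a ring of five atoms: S2, O4, C5, C8 and C7.

What I want pinned down is which number to write beside this one saddle point. How high is it? Does that height stay put from one kind of energy to the next? From which minimum does the count begin? And where does the step end up?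

Convention for these notes: here the level is ωB97M-V/def2-TZVP//B3LYP-D3(BJ)/def2-SVP in the gas phase, energies are told in electronic energy and a barrier is measured from the reactant at its lowest located minimum, save where something else is named. The saddle point carries a 32.9 kcal/mol barrier above the reactant at its lowest located minimum, in electronic energy at ωB97M-V/def2-TZVP//B3LYP-D3(BJ)/def2-SVP in the gas phase.

Now walk through the kinds of energy, starting from that bare value. Zero-point energy comes in next, and the saddle point carries a 31.3 kcal/mol barrier above the reactant at its lowest located minimum, in electronic energy with zero-point energy at ωB97M-V/def2-TZVP//B3LYP-D3(BJ)/def2-SVP in the gas phase. As a shift, going from electronic energy to electronic energy with zero-point energy at B3LYP-D3(BJ)/def2-SVP in the gas phase lowers the barrier, counted from the reactant at its lowest located minimum, by 1.6 kcal/mol.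

The enthalpy of activation is the difference in enthalpy between the transition state and the reactant, with zero-point and thermal energy counted in. Here the calculation has a 31.1 kcal/mol barrier above the reactant at its lowest located minimum, in enthalpy at ωB97M-V/def2-TZVP//B3LYP-D3(BJ)/def2-SVP in the gas phase. In shift form, going from electronic energy to enthalpy at B3LYP-D3(BJ)/def2-SVP in the gas phase lowers the barrier, counted from the reactant at its lowest located minimum, by 1.8 kcal/mol.

Free energy is the next rung, and the harmonic treatment comes to a 32.0 kcal/mol barrier above the reactant at its lowest located minimum, in free energy (harmonic, 1 atm) at ωB97M-V/def2-TZVP//B3LYP-D3(BJ)/def2-SVP in the gas phase. Written as a shift, going from electronic energy to free energy (harmonic, 1 atm) at B3LYP-D3(BJ)/def2-SVP in the gas phase moves the barrier, counted from the reactant at its lowest located minimum, by 0.9 kcal/mol: the two values count as about the same.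

Then the low modes: the same saddle point comes to a 31.6 kcal/mol barrier above the reactant at its lowest located minimum, in free energy (low modes after Grimme, 1 atm) at ωB97M-V/def2-TZVP//B3LYP-D3(BJ)/def2-SVP in the gas phase. Written as a shift again, going from electronic energy to free energy (low modes after Grimme, 1 atm) at B3LYP-D3(BJ)/def2-SVP in the gas phase lowers the barrier, counted from the reactant at its lowest located minimum, by 1.3 kcal/mol.

The standard state closes this chain. The harmonic treatment now brings a 32.0 kcal/mol barrier above the reactant at its lowest located minimum, in free energy (harmonic, 1 M) at ωB97M-V/def2-TZVP//B3LYP-D3(BJ)/def2-SVP in the gas phase. The low-mode treatment brings a 31.6 kcal/mol barrier above the reactant at its lowest located minimum, in free energy (low modes after Grimme, 1 M) at ωB97M-V/def2-TZVP//B3LYP-D3(BJ)/def2-SVP in the gas phase.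

Now the zero. Everything so far counts from the reactant at its lowest located minimum. The path itself starts from a minimum at its reactant end, a starting point of its own, and the saddle point stands there at a 33.2 kcal/mol barrier above the minimum at the reactant end of the path, in electronic energy at ωB97M-V/def2-TZVP//B3LYP-D3(BJ)/def2-SVP in the gas phase.

Where does the step lead? The step has a -12.3 kcal/mol reaction energy between the minima at the two ends of the path, in electronic energy at ωB97M-V/def2-TZVP//B3LYP-D3(BJ)/def2-SVP in the gas phase. The same step has a -1.1 kcal/mol reaction energy between the minima at the two ends of the path, in electronic energy at B3LYP-D3(BJ)/def2-SVP in the gas phase.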